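Take the drawing as it stands: `c1c(OC)c(Cn2ccc3ccc(cc23)NC(CC[C:1]#[CH:7])=O)ccc1C(O)=O.c1cc(ccc1OC)[N:6]=[N+:5]=[N-:4]>>O=C(CC[c:1]1[cH:7][n:6]([n:5][n:4]1)-c1ccc(OC)cc1)Nc1ccc2c(n(cc2)Cc2c(OC)cc(C(O)=O)cc2)c1`. As drawn, the step is a cycloaddition of an azide to a terminal alkyne that gives the 1,4-triazole.

On the substrate the reacting end is the triple bond. C7 carries the one hydrogen, and C1 carries a chain of two methylene groups that runs to an amide on an indole. The indole nitrogen bears a benzyl group, and that group's ring has a methoxy group and a carboxylic acid on it. On the anisyl azide, N6 sits on the ring para to the methoxy group, N5 is the middle nitrogen and N4 is the terminal one. In the product, C7-N6 and C1-N4 are the two new bonds. The new ring in the product has five members.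

The forecaster was shown the structures, the bonds that change, the method and the questions, but no number. It reasoned that the amide would sit too far away to polarise the triple bond. The alkyne should therefore behave like a simple alkyl acetylene. The forecaster expected the para-methoxy group to do little for the reaction. It thought that azide and alkyne would both have to bend substantially. The forecaster reasoned that the large substrate would keep contact with the anisyl azide through its rings. Some of that contact should be lost at the saddle point, so the barrier should be slightly raised.

For the two new bonds, the forecaster thought that the chain on C1 would add some hindrance. It expected the unencumbered N4 to approach closely. It reasoned that N6 would have to rehybridise under its aryl group. It expected these effects to nearly cancel. It guessed C1-N4 to be slightly the shorter of the two and C7-N6 slightly the longer.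

The source of energies and coordinates is OrbMol v2, which is a neural network potential. The potential was trained to match ωB97M-V/def2-TZVPD. Energies and geometries both include a correction from a small network taught on like steps at the potential's target DFT level. Gas-phase electronic energy is meant, counted from the complex of both partners.

The climb to the transition state comes out as a 30.0 kcal/mol barrier. The blind guess of 23.0 kcal/mol for the barrier was 7.0 kcal/mol too low. The step as a whole comes with a -67.8 kcal/mol reaction energy, from the first minimum to the last. A single arrangement and conformer of the partners was followed, and a lower one is not ruled out.

Next, the bonds themselves. GFN2-xTB supplied both the charges and the Wiberg bond orders. The two new bonds appear as C7-N6 with a bond order of 0.24 at the transition state and C1-N4 with a bond order of 0.26. Within the alkyne, the computation returns C7-C1 with a bond order of 2.58. Within the azide, it has N6-N5 with a bond order of 1.46 and N5-N4 with a bond order of 2.05.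

Now the distances, one bond at a time. The new bond on the aryl side comes with a C7-N6 separation of 1.35 Å at the end of the path and a C7-N6 distance of 2.14 Å in the transition structure. The forecast of 2.20 Å for C7-N6 proved 0.06 Å too long. The new bond on the chain side comes with a C1-N4 separation of 1.36 Å in the path's last minimum and a C1-N4 distance of 2.15 Å at the saddle. The forecast of 2.15 Å for C1-N4 turned out right to the printed digit.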